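I read the groups first, straight off the drawing: `CC[N+:3](=[CH2:6])[O-:7].COC(OC)[C:5]#[CH:2]>>CC[N:3]1[CH2:6][C:5](C(OC)OC)=[CH:2][O:7]1`. N3 carries an ethyl group and stands between O7 and C6, a bare methylene end. C5 carries the dimethyl acetal group. C2 is the terminal alkyne carbon and keeps its hydrogen. As drawn, from left to right, this step is a 1,3-dipolar cycloaddition of a nitrone to an alkyne. Two bonds must form: C6-C5 and O7-C2. C6-N3 drops to a single bond. The product is a five-membered ring of N3, C6, C5, C2 and O7, with a double bond left between C5 and C2.

What should the climb look like? The forecaster reasoned that the acetal group would withdraw only weakly. The electronic match between the partners should then be modest. The forecaster judged that the acetal group beside the forming carbon-carbon bond would cost a little. The barrier should therefore sit somewhat above the easiest cases. And the energy of the whole step? The forecaster reasoned that two new sigma bonds would replace pi bonds. It expected a strongly exothermic step, with the weak nitrogen-oxygen single bond offsetting that only in part.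

Now I commit to a reference. The setting, unless another is named: electronic energy, ωB97M-V/def2-TZVP//B3LYP-D3(BJ)/def2-SVP, the gas phase, with a barrier measured from the separated molecules. The calculation gives a barrier of 10.7 kcal/mol at ωB97M-V/def2-TZVP//B3LYP-D3(BJ)/def2-SVP in the gas phase, in electronic energy, above the separated molecules. As for this barrier, the blind forecast of 17.0 kcal/mol for the barrier in electronic energy above the separated molecules at ωB97M-V/def2-TZVP//B3LYP-D3(BJ)/def2-SVP in the gas phase was 6.3 kcal/mol too high.

I go through the kinds of energy one at a time. Zero-point energy brings a barrier of 12.1 kcal/mol at ωB97M-V/def2-TZVP//B3LYP-D3(BJ)/def2-SVP in the gas phase, in electronic energy with zero-point energy, above the separated molecules. Enthalpy brings a barrier of 11.5 kcal/mol at ωB97M-V/def2-TZVP//B3LYP-D3(BJ)/def2-SVP in the gas phase, in enthalpy, above the separated molecules. The free energy of activation is the free-energy difference between the saddle point and its starting point, the quantity that enters the rate constant. Here I write a barrier of 24.8 kcal/mol at ωB97M-V/def2-TZVP//B3LYP-D3(BJ)/def2-SVP in the gas phase, in free energy (harmonic, 1 atm), above the separated molecules. Treating the low modes after Grimme, I get a barrier of 25.7 kcal/mol at ωB97M-V/def2-TZVP//B3LYP-D3(BJ)/def2-SVP in the gas phase, in free energy (low modes after Grimme, 1 atm), above the separated molecules. Next I change the standard state and note a barrier of 22.9 kcal/mol at ωB97M-V/def2-TZVP//B3LYP-D3(BJ)/def2-SVP in the gas phase, in free energy (harmonic, 1 M), above the separated molecules. With the low modes after Grimme, that standard state brings a barrier of 23.8 kcal/mol at ωB97M-V/def2-TZVP//B3LYP-D3(BJ)/def2-SVP in the gas phase, in free energy (low modes after Grimme, 1 M), above the separated molecules.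

Now the starting point of the count. The two partners can also begin as a complex. Back in electronic energy, I now have a barrier of 16.8 kcal/mol at ωB97M-V/def2-TZVP//B3LYP-D3(BJ)/def2-SVP in the gas phase, in electronic energy, above the complex of the two partners. In free energy, the climb comes out as a barrier of 20.5 kcal/mol at ωB97M-V/def2-TZVP//B3LYP-D3(BJ)/def2-SVP in the gas phase, in free energy (harmonic, 1 M), above the complex of the two partners. How far apart do the two zeros lie? Counted from the complex of the two partners the barrier in electronic energy at B3LYP-D3(BJ)/def2-SVP in the gas phase is 8.4 kcal/mol higher than counted from the separated molecules. Keep basis-set superposition in mind: with a double-zeta basis, partners that sit close use each other's basis functions, so the complex and the saddle point both come out a few kcal/mol too low relative to the separated molecules.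

Where does the step lead? The path ends with a reaction energy of -46.1 kcal/mol at ωB97M-V/def2-TZVP//B3LYP-D3(BJ)/def2-SVP in the gas phase, in electronic energy, between the minima at the two ends of the path. The same two minima show a reaction energy of -44.6 kcal/mol at B3LYP-D3(BJ)/def2-SVP in the gas phase, in electronic energy, between the minima at the two ends of the path. The step also has a reaction energy of -52.2 kcal/mol at ωB97M-V/def2-TZVP//B3LYP-D3(BJ)/def2-SVP in the gas phase, in electronic energy, between the separate, relaxed molecules of the two sides. The blind forecast of -43.0 kcal/mol for the reaction energy in electronic energy between the separate, relaxed molecules of the two sides at ωB97M-V/def2-TZVP//B3LYP-D3(BJ)/def2-SVP in the gas phase was 9.2 kcal/mol too high.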